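Look at which groups sit on the reacting atoms in this step: `C=[C:7]([N:8](C)N)[CH:9](O)[C:6]#N>>C=[C:7]=[CH:9]O.C[N:8](N)[C:6]#N`. The steps classed with this one are steps that start from one molecule, taken from two public data sets and computed anew; they share one pattern of bonds with it: a carbon-nitrogen bond forms, a carbon-carbon bond breaks, a carbon-nitrogen bond breaks and a carbon-carbon single bond becomes a double bond. Of a structure only the changing bonds, and which of them have an atom in common, decide on membership; 10 non-hydrogen atoms is the largest member's size. What do you have on the left? One open-chain molecule, and you can read each reacting atom straight off it. C7 carries a terminal methylene group through a carbon-carbon double bond, has no hydrogen of its own, and is bonded to N8 and C9. N8 bears a methyl group and an amino group, and it has no hydrogen either. C9 bears a hydroxy group and one hydrogen. C6 is the carbon of the cyano group, and that group hangs on C9. Where do the four reacting atoms stand to one another? C7 and C9 are neighbours, N8 sits on C7, C6 sits on C9, and no bond joins N8 and C6 on the left. Which bonds change? C9-C6 breaks, N8-C7 breaks, N8-C6 forms, and C9-C7 rises to a double bond. At the saddle point, N8, C7, C9 and C6, the reacting atoms, form a ring of four atoms. What stands on the right? Two molecules: `C=[C:7]=[CH:9]O`, an allene with the hydroxy group on C9, and `C[N:8](N)[C:6]#N`, in which N8 bears the cyano group. One level throughout, B3LYP-D3(BJ)/def2-SVP, geometries and harmonic frequencies included; 298.15 K, an ideal gas at 1 atm; in this class one molecule passes through the saddle point; each barrier is taken from the minimum at the reactant end of the path. The Gibbs free energy of activation is the electronic barrier plus the changes in zero-point energy and thermal enthalpy, plus the entropy term, which is minus the temperature times the change in entropy. The electronic barrier of this step, 78.3 kcal/mol, becomes 75.9 kcal/mol in free energy: the correction amounts to -2.4 kcal/mol. Over 387 counted steps of the class: a median correction of -1.9 kcal/mol, -3.4 kcal/mol to -0.8 kcal/mol for four in five; this step's correction lies inside that range. With only the electronic barrier of a further step in hand: take off 1.9 kcal/mol, keep 1.5 kcal/mol as margin; at least four of five counted steps lay inside. On this step the rule predicts 76.4 kcal/mol, the calculation finds 75.9 kcal/mol, 0.5 kcal/mol away, inside the margin.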